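`Clc1ccccc1[N:4]=[N+:2]=[N-:8].C[C:1](C)=[CH:5]CC#N`

Five atoms make up the ring in which the bonds change: N4, N2 and N8 on one side, C1 and C5 on the other, as drawn in `Clc1ccccc1[N:4]=[N+:2]=[N-:8].C[C:1](C)=[CH:5]CC#N>>C[C:1]1(C)[N:4](c2ccccc2Cl)[N:2]=[N:8][C@H:5]1CC#N`. Read the structures before anything else. N4 carries the chlorinated benzene ring, and N8 is the open end of the nitrogen chain. C1 carries two methyl groups, and C5 carries one hydrogen and the chain that ends in the cyano group. Two bonds form, N4-C1 and N8-C5. C1-C5 drops to a single bond, and N4-N2 drops to a single bond. As drawn, from left to right, this step is a 1,3-dipolar cycloaddition of an azide to an alkene.

A sceptic wants one thing settled before trusting any figure for this step: what does the word barrier refer to? One saddle point can carry several numbers. From which starting point is the count made? What changes when the method changes and the structures stay? What does a surrounding medium do? Each of these has to be asked separately.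

Before any figure, the terms have to be fixed: here the level is ωB97M-V/def2-TZVP//B3LYP-D3(BJ)/def2-SVP in the gas phase, energies are told in electronic energy and a barrier is measured from the separated molecules, save where something else is named. On those terms the saddle point has a barrier that comes to 15.6 kcal/mol in electronic energy above the separated molecules at ωB97M-V/def2-TZVP//B3LYP-D3(BJ)/def2-SVP in the gas phase.

Yet two partners can also meet first, as a complex, and that minimum is a starting point of its own. That start gives a barrier that comes to 23.1 kcal/mol in electronic energy above the complex of the two partners at ωB97M-V/def2-TZVP//B3LYP-D3(BJ)/def2-SVP in the gas phase. How far apart do the two zeros lie at the level that made the geometries? Counted from the complex of the two partners the barrier in electronic energy at B3LYP-D3(BJ)/def2-SVP in the gas phase is 9.4 kcal/mol higher than counted from the separated molecules. The depth of the complex is no sharp number here: in a double-zeta basis close partners borrow each other's basis functions, and that lowers both the complex and the transition state by a few kcal/mol against the separated molecules.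

Now hold the structures still and change only the method. What does each method give? Keeping the structures of the saddle point and of the minima on both sides as B3LYP-D3(BJ)/def2-SVP gave them, the barrier in electronic energy above the separated molecules in the gas phase is 9.9 kcal/mol at B3LYP-D3(BJ)/def2-SVP, 13.9 kcal/mol at B3LYP-D3(BJ)/def2-TZVP, 10.5 kcal/mol at PBE0-D3(BJ)/def2-SVP, 13.9 kcal/mol at PBE0-D3(BJ)/def2-TZVP and 15.6 kcal/mol at ωB97M-V/def2-TZVP. And what does each change amount to against the method that made the geometries? In electronic energy in the gas phase, the change from B3LYP-D3(BJ)/def2-SVP to B3LYP-D3(BJ)/def2-TZVP//B3LYP-D3(BJ)/def2-SVP raises the barrier, counted from the separated molecules, by 4.0 kcal/mol. Next, in electronic energy in the gas phase, the change from B3LYP-D3(BJ)/def2-SVP to PBE0-D3(BJ)/def2-SVP//B3LYP-D3(BJ)/def2-SVP moves the barrier, counted from the separated molecules, by 0.6 kcal/mol: the two values count as about the same. Then, in electronic energy in the gas phase, the change from B3LYP-D3(BJ)/def2-SVP to PBE0-D3(BJ)/def2-TZVP//B3LYP-D3(BJ)/def2-SVP raises the barrier, counted from the separated molecules, by 4.0 kcal/mol.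

One test is left, the medium. How far does a continuum around the molecules move the barrier? The barrier, counted from the separated molecules, rises by 1.1 kcal/mol on the way from the gas phase into a conductor-like polarizable continuum model of acetonitrile, at B3LYP-D3(BJ)/def2-SVP, in electronic energy. With the second model of that solvent, the barrier, counted from the separated molecules, moves by 0.2 kcal/mol on the way from the gas phase into the SMD (solvation model based on density) continuum model of acetonitrile, at B3LYP-D3(BJ)/def2-SVP, in electronic energy: the two values count as about the same. The other solvent comes next, under the same two models. The barrier, counted from the separated molecules, moves by 0.6 kcal/mol on the way from the gas phase into a conductor-like polarizable continuum model of toluene, at B3LYP-D3(BJ)/def2-SVP, in electronic energy: the two values count as about the same. Then, the barrier, counted from the separated molecules, moves by 0.2 kcal/mol on the way from the gas phase into the SMD (solvation model based on density) continuum model of toluene, at B3LYP-D3(BJ)/def2-SVP, in electronic energy: the two values count as about the same.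

Where does the step lead, once the ring has closed? The path has a reaction energy that comes to -17.8 kcal/mol in electronic energy between the minima at the two ends of the path at B3LYP-D3(BJ)/def2-SVP in the gas phase. The step has a reaction energy that comes to -24.9 kcal/mol in electronic energy between the minima at the two ends of the path at ωB97M-V/def2-TZVP//B3LYP-D3(BJ)/def2-SVP in the gas phase.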